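`Fc1ccccc1[CH2:5][OH:9].C1CC1[N:8]=[CH2:3]>>Fc1ccccc1[CH:5]=[O:9].C1CC1[NH:8][CH3:3]`

`C1COC([CH2:5][OH:9])O1.C1CC1[N:8]=[CH2:3]>>C1COC([CH:5]=[O:9])O1.C1CC1[NH:8][CH3:3]`

Read from left to right, both reactions drawn here are of one class: each is an uncatalysed transfer of two hydrogens from an alcohol to an imine.

The single change between the two structures is the group on C5: a fluorinated benzene ring in the 2-fluorophenyl member, a dioxolane ring in the 1,3-dioxolan-2-yl member. Either way, that group is bonded directly to C5, a reacting atom that loses H5. In the 2-fluorophenyl member, the fluorine stands on the ring carbon adjacent to the one holding C5. The dioxolane ring has five atoms, three carbons and two oxygens. Its carbon bonded to C5 lies between the two oxygens.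

Each alcohol is primary: C5 holds the group, two hydrogens, one of them H5, and O9, which carries H9. The partner is the same imine in both: C3 is a methylene end, double-bonded to N8, and N8 carries a cyclopropyl ring. In both reactions H5-C3 and H9-N8 form, and H5-C5 and O9-H9 break. C5-O9 rises to a double bond, and C3-N8 drops to a single bond. The products are an aldehyde, with the varied group still on C5, and a secondary amine in which N8 holds the former H9, the cyclopropyl ring and C3, now a methyl carbon.

Gaps of 1.0 kcal/mol or less are left uncalled; the numbers compared are electronic energies at B3LYP-D3(BJ)/def2-SVP; for either member a barrier is the height above the separated molecules; both media use one set of geometries, optimised in the gas phase.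

The 2-fluorophenyl member's barrier stands at 17.0 kcal/mol and the 1,3-dioxolan-2-yl member's at 18.8 kcal/mol in the gas phase: the 2-fluorophenyl member has the lower barrier, by 1.8 kcal/mol.

In a conductor-like polarizable continuum model of toluene the calculation gives 17.9 kcal/mol for the 2-fluorophenyl member and 19.7 kcal/mol for the 1,3-dioxolan-2-yl member: the two lie 1.8 kcal/mol apart, and the 2-fluorophenyl member has the lower barrier.

The change from the gas phase to the conductor-like model of toluene moves the 2-fluorophenyl member's barrier by +0.9 kcal/mol and the 1,3-dioxolan-2-yl member's by +0.9 kcal/mol; the gap, the 1,3-dioxolan-2-yl member's barrier less the 2-fluorophenyl member's, stays at +1.8 kcal/mol: unchanged to the tenth.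

With 192 pairs of 189 reactions of this class counted, the sizes of the moves have these medians: 0.8 kcal/mol for a barrier, 0.2 kcal/mol for a gap; for eight of ten gaps the move is 0.4 kcal/mol or less; of the 103 pairs whose gap is called in the gas phase, the order in the conductor-like model of toluene is the same in 88, the reverse in none and too close to call in 15; the class's count takes in this pair too.

With a further pair of the class in view, the gap in the gas phase stands for the gap in the conductor-like model of toluene, give or take 0.4 kcal/mol in eight cases of ten; the barriers themselves move at least twice as far: 0.8 kcal/mol in the median against 0.2 kcal/mol; the 0.4 kcal/mol comes from the spread of the gaps' moves and says nothing of the error of the continuum model.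

Here the gap moves by 0.0 kcal/mol, which is within the allowance of 0.4 kcal/mol; and the order stands: the lower barrier is the 2-fluorophenyl member's in the gas phase and in the conductor-like model of toluene.

How often such an estimate holds was counted on some computed cases of the class; for further cases it may hold less often.

B3LYP-D3(BJ)/def2-SVP puts the gas-phase barriers too low: on the same geometries ωB97M-V/def2-TZVP gives 27.6 kcal/mol for the 2-fluorophenyl member and 29.7 kcal/mol for the 1,3-dioxolan-2-yl member.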